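`CS[C:4](=[S:9])[O:1][C@H:7](C(C)=O)[CH2:8]C(C)C`

This case can be read a long way from the drawing alone. C7 carries an acetyl group and, through O1, the thiocarbonyl carbon C4. Its neighbour C8 carries an isopropyl group and the hydrogen H8. Besides O1, C4 carries the thione sulfur S9 and a methylthio group. As drawn, the step is `CS[C:4](=[S:9])[O:1][C@H:7](C(C)=O)[CH2:8]C(C)C>>CS[C:4]([SH:9])=[O:1].CC(=O)/[CH:7]=[CH:8]\C(C)C`.

The step drawn here, read from left to right, is a Chugaev elimination.

H8-S9 forms, while H8-C8 and C7-O1 break; C8-C7 and O1-C4 each rise to a double bond, and C4-S9 drops to a single bond. At the transition state the reacting atoms form a ring of six atoms, and the acetyl carbonyl group is s-cis to the forming C8-C7 double bond.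

From these structures the forecaster reasoned that S9 would take H8 from C8 in one continuous stage over a single saddle. The forecaster argued that the acetyl group on C7 would oppose positive charge on that carbon. H8 should therefore reach S9 first and C7-O1 should let go only behind it. The forecaster judged that conjugation of the new double bond with the acetyl group would lower the barrier. The acetyl and isopropyl groups on the same side of that double bond should work against this. The forecaster concluded that the barrier would come from a balance of these two effects with the cost of the hydrogen shift. A central transition state should then stand on the path, with H8-S9 more developed than C7-O1 is broken.

Two conventions apply to the discussion of the path. Here, barriers are counted from the minimum at the reactant end of the path; unless something else is named they are given in electronic energy, in the gas phase, at B3LYP-D3(BJ)/def2-SVP. By bond order is meant the Wiberg bond order in the IAO basis.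

In how many stages do the bonds change? The blind forecast that the path would run in one stage holds: along the path the bonds change in one stage.

Where does the transition state lie? The transition state lies at 52% of the stretch of the path in which the bonds change. The bonds to read there are H8-S9, H8-C8 and C7-O1: 52% into the stretch of the path in which the bonds change, the electronic energy at B3LYP-D3(BJ)/def2-SVP in the gas phase stands at 34.7 kcal/mol above the minimum at the reactant end of the path; H8-S9 is 1.92 Å long (bond order 0.23), H8-C8 is 1.19 Å long (0.66), C7-O1 is 2.04 Å long (0.34). The blind forecast that the transition state would be central does not hold: judged by how far the bond changes have come, the transition state is early.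

Which moves first, H8-S9 or C7-O1? The forecast that H8-S9 would change before C7-O1 along the path does not hold: along the path C7-O1 changes before H8-S9. In the calculation, C7-O1 reaches half of its change at 43% of the stretch of the path in which the bonds change, and H8-S9 reaches half of its change at 68% of that stretch. For the remaining bond, along the path H8-C8 lags behind C7-O1.

The saddle point gives the step a barrier in electronic energy above the minimum at the reactant end of the path at B3LYP-D3(BJ)/def2-SVP in the gas phase that comes to 34.7 kcal/mol. Beside it stands a barrier in electronic energy above the minimum at the reactant end of the path at ωB97M-V/def2-TZVP//B3LYP-D3(BJ)/def2-SVP in the gas phase that comes to 42.7 kcal/mol. As to the height of the climb, the blind forecast of 34.0 kcal/mol for the barrier in electronic energy above the minimum at the reactant end of the path at B3LYP-D3(BJ)/def2-SVP in the gas phase was 0.7 kcal/mol too low, which counts as a hit.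

Next, H8-S9, H8-C8 and C7-O1 are the bonds to read once more: 97% into the stretch of the path in which the bonds change, the electronic energy at B3LYP-D3(BJ)/def2-SVP in the gas phase stands at 15.2 kcal/mol above the minimum at the reactant end of the path; H8-S9 is 1.36 Å long (bond order 0.90), H8-C8 is 1.95 Å long (0.06), C7-O1 is 2.35 Å long (0.03).

The point at 97% of that stretch is not the path's end: its energy stands 15.1 kcal/mol above the minimum at the product end of the path. The step has a reaction energy in electronic energy between the minima at the two ends of the path at B3LYP-D3(BJ)/def2-SVP in the gas phase that comes to 0.1 kcal/mol.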